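Which bonds change in `CC(C)/[CH:9]=[S+:2]/[O-:4].C[C:6](C)=[CH:7]OC(F)(F)F>>CC(C)[C@@H:9]1[S:2][O:4][C:6](C)(C)[C@@H:7]1OC(F)(F)F`, and how high is the barrier of this step? The bonds to make are two: C9-C7 forms and O4-C6 forms. No bond has to break: C9-S2 drops to a single bond and C7-C6 drops to a single bond. As drawn, from left to right, this step is a 1,3-dipolar cycloaddition of a sulfine (a thiocarbonyl oxide) to an alkene. This sulfine has two forms, and this step starts from the one with the larger group on carbon across from the oxygen; its barrier and reaction energy count from that form alone. The sulfine `CC(C)/[CH:9]=[S+:2]/[O-:4]` supplies three atoms: C9 bears an isopropyl group and a hydrogen and is double-bonded to S2, which carries a formal positive charge, and S2 is singly bonded to O4, which carries a formal negative charge. The alkene `C[C:6](C)=[CH:7]OC(F)(F)F` supplies two atoms: C6 bears two methyl groups, C7 bears a hydrogen and a trifluoromethoxy group, and a double bond joins these two carbons. The pairing of the ends is fixed by the drawing: the sulfine carbon with the isopropyl group joins the alkene carbon with the trifluoromethoxy group, and the sulfine oxygen joins the alkene carbon with the two methyl groups. The product `CC(C)[C@@H:9]1[S:2][O:4][C:6](C)(C)[C@@H:7]1OC(F)(F)F` holds a new five-membered ring with no formal charges, in which S2 stands between C9 and O4; C6 now bears O4 beside its two methyl groups, and C7 and C9 are drawn as stereocentres. One level throughout, B3LYP-D3(BJ)/def2-SVP, gas phase, geometries and harmonic frequencies included; in this class two molecules meet at the saddle point; each barrier is taken from the separated molecules. Vibrations keep half a quantum each even at absolute zero: the zero-point energy; its change on the way to the saddle point goes into the barrier. A correction of +1.1 kcal/mol leads from this step's barrier of 6.6 kcal/mol in electronic energy to 7.7 kcal/mol with zero-point energy. Four in five of 491 counted steps of the class show a correction from +1.3 kcal/mol to +1.8 kcal/mol, median +1.5 kcal/mol; this step's correction lies under that range. For a further step of the class: its electronic barrier plus 1.5 kcal/mol, margin 0.3 kcal/mol: enough in at least four of five counted steps. On this step the rule predicts 8.1 kcal/mol, the calculation finds 7.7 kcal/mol, 0.4 kcal/mol away, outside the margin. The def2-SVP basis is too small for the bonds of oxidised sulfur. On the same geometries the more reliable ωB97M-V/def2-TZVP gives this step an electronic barrier of 17.8 kcal/mol.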